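The hydrogen member: `[CH2:9]=[N+:7]=[N-:4].FC(F)[C:6]#[CH:1]>>FC(F)[C:6]1=[CH:1][CH2:9][N:7]=[N:4]1`. The phenyl member: `c1ccc([CH:9]=[N+:7]=[N-:4])cc1.FC(F)[C:6]#[CH:1]>>FC(F)[C:6]1=[CH:1][C@@H:9](c2ccccc2)[N:7]=[N:4]1`.

Taken from left to right as drawn, the one reaction is a 1,3-dipolar cycloaddition of a diazo compound to an alkyne and so is the other.

Both members have the same alkyne, with a difluoromethyl group on C6 and a hydrogen on C1, and each pairs it with a diazo compound whose chain runs C9, N7, N4. The left-hand side of each reaction holds two separate molecules, with a positive formal charge on N7 and a negative one on N4. The right-hand side holds one molecule with no formal charges, a ring of five atoms in the sequence C6, C1, C9, N7, N4. The changes in bonding are the same in both reactions. Two bonds stand on the right-hand side that the left-hand side lacks: C9-C1 forms and N4-C6 forms. No bond between two labelled atoms is gone outright. C9-N7 drops to a single bond, and C1-C6, drawn triple on the left, is drawn double on the right. The one changed group sits on C9, an atom whose bonds change. In the hydrogen member, C9 bears two hydrogens on the left-hand side and keeps both in the ring. In the phenyl member, one of these positions holds a phenyl group, on the left-hand side and in the ring alike.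

What is compared throughout is the reaction energy at B3LYP-D3(BJ)/def2-SVP in the gas phase; neither kind of energy has structures of its own: structures and harmonic frequencies are those of B3LYP-D3(BJ)/def2-SVP; lower means more negative or less positive, and a lower member is named only where the two differ by more than 1.0 kcal/mol; for both members the reaction energy is taken between the separate, relaxed molecules of the two sides, right-hand side less left-hand side; in the free energies the temperature is 298.15 K and each molecule is an ideal gas at 1 atm; a product that is one molecule has less free motion than the two reactants had, and only the free energy counts that loss of entropy.

In electronic energy the reaction energy of the hydrogen member is -58.6 kcal/mol and that of the phenyl member -52.5 kcal/mol: the hydrogen member is lower in reaction energy by 6.1 kcal/mol.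

The reaction energies in free energy are -41.4 kcal/mol (the hydrogen member) and -35.7 kcal/mol (the phenyl member), so that the hydrogen member lies 5.7 kcal/mol lower.

Run the phenyl member's reaction forwards and the hydrogen member's backwards, on paper: the energy of that exchange is the phenyl member's reaction energy less the hydrogen member's.

As the kind of energy changes, the hydrogen member's reaction energy shifts by +17.2 kcal/mol, the phenyl member's by +16.8 kcal/mol; with its sign, the difference is +6.1 kcal/mol before and +5.7 kcal/mol after the change, 0.4 kcal/mol apart.

Within the class (329 counted pairs from 315 reactions), by size, reaction energies shift by 17.5 kcal/mol in the median and differences change by 0.5 kcal/mol; eight in ten differences change by no more than 1.3 kcal/mol; for the 261 pairs that can be ranked in electronic energy, the ranking in free energy is the same in 231, reversed in none and too close to call in 30; this pair is part of that count.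

For a pair of the class that was not counted, no correction is applied: the difference in electronic energy is taken over in free energy, and eight times out of ten that misses by 1.3 kcal/mol or less; the ranking is kept in 231 of 261 ranked pairs; one reaction energy alone shifts by 17.5 kcal/mol in the median, at least double the 0.5 kcal/mol of a difference; the accuracy of the harmonic treatment is not what these counts test.

In this pair the difference changes by 0.4 kcal/mol, within the rule's 1.3 kcal/mol; in electronic energy as in free energy, the lower reaction energy belongs to the hydrogen member.

How often such an estimate holds was counted on some computed cases of the class; for further cases it may hold less often.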